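Which bonds are made and which are lost when these two molecules combine into one ring, and what does that step come to in numbers? In the step `C[C:3]#[N+:1][S-:9].FC(F)(F)[N:5]=[CH2:4]>>C[C:3]1=[N:1][S:9][N:5](C(F)(F)F)[CH2:4]1`, a methyl group sits on C3, N1 next to it bears the formal positive charge and S9 bears the formal negative charge; on the other molecule a trifluoromethyl group sits on N5, and C4 is a methylene end. As drawn, from left to right, this step is a 1,3-dipolar cycloaddition of a nitrile sulfide to an imine. This way round is one of two ways in which these two partners could add; calculation alone does not settle which way such partners take in an experiment. On the left, the nitrile sulfide `C[C:3]#[N+:1][S-:9]` is an open chain with a carbon-nitrogen triple bond, C3-N1, and with S9 at its end. The imine `[CH2:4]=[N:5]C(F)(F)F` has one double bond, C4-N5. On the right stands one molecule, `C[C:3]1=[N:1][S:9][N:5](C(F)(F)F)[CH2:4]1`, a neutral five-membered ring of one sulfur, two nitrogen and two carbon atoms. Two bonds form: C3-C4 joins the carbon of the nitrile sulfide to the methylene end of the imine, and S9-N5 joins the sulfur to the imine nitrogen. C4-N5 drops to a single bond, and C3-N1, triple on the left, is the double bond of the ring on the right. No bond is cut outright: the atoms of C3-N1 and those of C4-N5 stay joined. The formal charges at N1 and S9 are gone on the right. Both reaction energies are taken between the separate, relaxed molecules of the two sides, the reactant side's energy being taken off the product side's; in this class two molecules become one; geometries, harmonic frequencies and energies are all computed at B3LYP-D3(BJ)/def2-SVP in the gas phase; free energies are for ideal gases at 298.15 K, each species at 1 atm. This step has an electronic reaction energy of -31.9 kcal/mol; in free energy it stands at -15.7 kcal/mol: a correction of +16.2 kcal/mol. By itself the entropy term is +13.9 kcal/mol: of two molecules' translation and rotation only one molecule's is left in the product; zero-point energy and thermal enthalpy make up the other +2.3 kcal/mol of the correction. Across all classes, over 22,021 computed steps in which two molecules become one (none larger than 28 non-hydrogen atoms), the median correction is +18.1 kcal/mol, four in five from +16.1 kcal/mol to +19.7 kcal/mol; for a similar step of a class not counted here: add 18.1 kcal/mol to its electronic reaction energy; margin 2.0 kcal/mol. That count is mostly of cycloadditions, though, and a whole class of any kind can lie outside its margin, often at about 15 kcal/mol. In this one class 69 steps are counted: median correction +17.5 kcal/mol, four fifths of them between +15.9 kcal/mol and +18.8 kcal/mol; this step lies inside that range. The reaction energy in free energy of a further step of this class is estimated by its electronic reaction energy plus 17.5 kcal/mol, the margin being 1.6 kcal/mol (how far that range reaches from its median); the two margins come from how far the corrections scatter; the error of the level itself is in neither. On this step, by the count of molecules alone, -31.9 kcal/mol plus 18.1 kcal/mol gives -13.8 kcal/mol, 1.9 kcal/mol from the computed -15.7 kcal/mol: inside the count's margin of 2.0 kcal/mol. The class's rule, worked likewise: -31.9 kcal/mol plus 17.5 kcal/mol gives -14.4 kcal/mol, 1.3 kcal/mol from the computed -15.7 kcal/mol, inside the class's margin of 1.6 kcal/mol; the nearer estimate is the class's. This step's electronic reaction energy is better taken from ωB97M-V/def2-TZVP, which on the same geometries gives -39.9 kcal/mol.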